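Let us start from what the two paths share. On the board we have one ring of six atoms: four carbons and two nitrogens, with a nitrogen-nitrogen double bond, a carbon-carbon double bond, a chlorine and a phenyl group on it. For the Z-alkene path we write the reactant as `Cl[C:2]1=[CH:7][C@H:6](c2ccccc2)[N:5]=[N:9][CH2:3]1`, and for the E-alkene path as `Cl[C:2]1=[CH:7][C@@H:6](c2ccccc2)[N:5]=[N:9][CH2:3]1`. The chlorine sits on C2, the phenyl group sits on C6, and C3 is a methylene carbon. The carbon-carbon double bond runs between C2 and C7, and the two nitrogens, N5 and N9, link C6 to C3. The two drawings differ at C6 alone, in its configuration: they are mirror images, and either enantiomer can take either path.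

Now we walk round the ring and ask what has to happen for the nitrogens to leave. C6-N5 breaks. C3-N9 breaks. That is the full count of bonds that break, two, and they are the same two on both paths. The nitrogens leave as a molecule of their own, so N9-N5 rises to a triple bond. The four carbons remain as a chain: C6, C7, C2, C3. C6-C7 rises to a double bond, C2-C3 rises to a double bond, and C7-C2 drops to a single bond. What we have then is a diene with the chlorine on C2 and the phenyl group on the end carbon C6. Written out, the Z-alkene step reads `Cl[C:2]1=[CH:7][C@H:6](c2ccccc2)[N:5]=[N:9][CH2:3]1>>Cl[C:2](/[CH:7]=[CH:6]\c1ccccc1)=[CH2:3].[N:5]#[N:9]`, and the E-alkene step reads `Cl[C:2]1=[CH:7][C@@H:6](c2ccccc2)[N:5]=[N:9][CH2:3]1>>Cl[C:2](/[CH:7]=[CH:6]/c1ccccc1)=[CH2:3].[N:5]#[N:9]`.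

The list of bonds gives us no fork, then. Where is it? It lies at the new double bond C6-C7. In `[CH2:3]=[C:2](Cl)/[CH:7]=[CH:6]\c1ccccc1` the phenyl group on C6 and the carbon C2 on C7 lie on the same side of that bond; in `C=C(Cl)/C=C/c1ccccc1` they lie on opposite sides. We have the same bonds under two names, the Z-alkene path and the E-alkene path.

That leaves questions we can write up and leave open. How high does each path go from its reactant? Which of the two alkenes comes with the lower barrier? Do the two saddle points differ in what their bonds and atoms are doing?

We fix our vocabulary for the saddle points: bond orders are Wiberg bond orders in the IAO basis and charges are IAO charges, at B3LYP-D3(BJ)/def2-SVP. Where does each saddle point lie along its path? The transition state is early in both paths.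

Now the heights. What follows is electronic energy at ωB97M-V/def2-TZVP on geometries from B3LYP-D3(BJ)/def2-SVP in the gas phase wherever nothing else is named, with each barrier counted from the reactant at its lowest located minimum. Setting the two climbs side by side, going from the Z-alkene path to the E-alkene path lowers the barrier in electronic energy above the reactant at its lowest located minimum at ωB97M-V/def2-TZVP//B3LYP-D3(BJ)/def2-SVP in the gas phase by 3.5 kcal/mol, from 13.7 kcal/mol to 10.2 kcal/mol. At our fork, the E-alkene path is favoured over the Z-alkene path, of the paths computed.

What do the two saddle points show beside that gap? We look at C6-N5 and C3-N9, the two bonds that break, and at the atoms they join: C6, C3, N5 and N9. The two paths are about the same in the share of its change in bond order that C6-N5 has made, the share of its change in bond order that C3-N9 has made, the charge on C6, the charge on C3, the charge on N9 and the charge on N5, all at the transition state. Our drawings still carry the one difference we began with, the arrangement about C6-C7.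

Next we turn from the saddle points to the other side of the reaction, the diene and the nitrogen molecule apart from each other. The calculation arrives at a reaction energy of -36.2 kcal/mol in electronic energy between the separate, relaxed molecules of the two sides at ωB97M-V/def2-TZVP//B3LYP-D3(BJ)/def2-SVP in the gas phase on the Z-alkene path. Its counterpart is a reaction energy of -40.8 kcal/mol in electronic energy between the separate, relaxed molecules of the two sides at ωB97M-V/def2-TZVP//B3LYP-D3(BJ)/def2-SVP in the gas phase on the E-alkene path. Set next to each other, the reaction energy in electronic energy between the separate, relaxed molecules of the two sides at ωB97M-V/def2-TZVP//B3LYP-D3(BJ)/def2-SVP in the gas phase on the E-alkene path, -40.8 kcal/mol, is lower than that on the Z-alkene path, -36.2 kcal/mol.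

We end with the method that built the geometries. Here we read a barrier on the Z-alkene path of 9.5 kcal/mol in electronic energy above the reactant at its lowest located minimum at B3LYP-D3(BJ)/def2-SVP in the gas phase. Beside it stands a barrier on the E-alkene path of 7.1 kcal/mol in electronic energy above the reactant at its lowest located minimum at B3LYP-D3(BJ)/def2-SVP in the gas phase. Written as one line, the barrier in electronic energy above the reactant at its lowest located minimum at B3LYP-D3(BJ)/def2-SVP in the gas phase on the Z-alkene path, 9.5 kcal/mol, is higher than that on the E-alkene path, 7.1 kcal/mol.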